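Take the reaction as drawn, and look at the groups around its ring: `C[C@@H:4]1[C:3](=O)[CH:9]=[C:7]1c1ccccc1Cl>>C/[CH:4]=[C:7](\c1ccccc1Cl)[CH:9]=[C:3]=O`. The step drawn here, read from left to right, is an electrocyclic ring opening of a cyclobutenone to a vinylketene.

Go round the reactant with me. You have a four-membered ring of four carbons: C3, C4, C7 and C9. What sits on each of them? C3 carries the carbonyl oxygen, so the ketone group is part of the ring. C4 is a saturated carbon bearing a methyl group and one hydrogen, and it is the one stereocentre of the molecule as drawn. C7 bears the aryl group, a phenyl ring with a chlorine in the ortho position. C9 bears a single hydrogen. The ring's carbon-carbon double bond joins C7 and C9, so the aryl group stands directly on that double bond, and C9 is bonded directly to the carbonyl carbon.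

Which ring bond is lost? C3-C4 breaks: this is the bond between the carbonyl carbon and the carbon with the methyl group. No new connection between atoms appears anywhere in the step. The three remaining ring bonds stay in place, and their orders change. What becomes of them? C3-C9 rises to a double bond. C7-C4 rises to a double bond. C9-C7 drops to a single bond.

The ring is gone, and you now have an open chain, with C4 a stereocentre no longer. At one end of the chain stands the new ketene unit: C3 has two double bonds, one to oxygen and one to C9, and bears no other group. C9 keeps its hydrogen. C7 keeps the aryl group, and C4 keeps its methyl group and its hydrogen.

Counted from the reactant at its lowest located minimum; in this class one molecule passes through the saddle point; all at B3LYP-D3(BJ)/def2-SVP in the gas phase, the geometries and harmonic frequencies too. Vibrations keep half a quantum each even at absolute zero: the zero-point energy; its change on the way to the saddle point goes into the barrier. In electronic energy 25.7 kcal/mol, with zero-point energy 23.7 kcal/mol: this reaction's correction comes to -2.0 kcal/mol. 606 reactions of the class are counted: their median correction is -1.7 kcal/mol, and four of five run from -1.9 kcal/mol to -1.5 kcal/mol. Taking 1.7 kcal/mol off the electronic barrier of each of these reactions gave the one with zero-point energy to within 0.2 kcal/mol in at least four cases in five: the margin to keep. What the median correction gives here, 24.0 kcal/mol, misses the computed 23.7 kcal/mol by 0.3 kcal/mol: outside the margin.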